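`CC(C)c1c2c(O)c(-c3ccccc3)c(O)nc2s[c:2]1[I:4].[Cu:3]<-1([N:1]2C(=O)CCC2)<-[n]2ccc(C(C)(C)C)cc2-c2[n]1ccc(C(C)(C)C)c2`

Start with the groups next to the metal in this step, the copper atom Cu3.

`CC(C)c1c2c(O)c(-c3ccccc3)c(O)nc2s[c:2]1[I:4].[Cu:3]<-1([N:1]2C(=O)CCC2)<-[n]2ccc(C(C)(C)C)cc2-c2[n]1ccc(C(C)(C)C)c2>>[Cu:3]<-1([I:4])(<-[n]2c(cc(C(C)(C)C)cc2)-c2[n]1ccc(c2)C(C)(C)C)([c:2]1c(C(C)C)c2c(c(c(nc2s1)O)-c1ccccc1)O)[N:1]1CCCC1=O`

At the start Cu3 bears di-tert-butylbipyridine and a deprotonated pyrrolidinone. An arrow in the drawing is a bond whose two electrons come from the ligand. The lactam is a five-membered ring, with N1 bonded to the carbonyl carbon, and each pyridine ring of the chelate carries a tert-butyl group. The partner is a thiophene fused to a pyridine: iodine I4 sits on C2, with the ring sulfur on one side of C2 and an isopropyl-bearing carbon on the other. The pyridine ring carries a phenyl group and hydroxyl groups. What happens here is an oxidative addition of an aryl halide to a neutral copper complex. The two molecules form a single complex at the start. The aryl halide is not yet bound to Cu3 at the start, and its approach is part of the climb. As drawn, Cu3-C2 and Cu3-I4 form, and C2-I4 breaks. The structures and energies were computed with a neural network potential, OrbMol v2. All three points were treated as singlets.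

The forecaster had the structures, the type of step, the method and a remark on the start, but no number. The forecaster judged Cu3 electron-rich, and it reasoned that the anionic nitrogen N1 pushed up the filled metal orbitals, making the metal a fair nucleophile toward the C2-I4 antibonding orbital. It reasoned that the tert-butyl groups added a little donation but sat too far away to get in the way, and it set aside the phenyl and hydroxyl groups as remote. It expected a concerted insertion, with Cu3 reaching C2 and I4 together, helped by the weak C2-I4 bond and the electron-poor pyridine ring. It judged that the sulfur neighbour and the electron-rich ring took back part of that help, and that the isopropyl group hindered the approach of the metal fragment. The forecaster reasoned that a relaxed start put the full cost of reorganising the metal geometry into the climb, with nothing around the polarised saddle point to stabilise it, and it called the barrier moderately high. It expected a crowded, uphill product, with the new Cu3-C2 and Cu3-I4 bonds recovering much of the cost. From that uphill step it reasoned that the saddle point came fairly late, with Cu3-C2 almost formed and C2-I4 clearly stretched.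

Now the energies. OrbMol v2 imitates ωB97M-V/def2-TZVPD, and a small network taught at this level on similar steps corrected its electronic energies. Zero-point energy is left out of the electronic energies. Barriers are counted from the first minimum, in gas-phase electronic energy. The climb reaches a saddle point 27.1 kcal/mol above the start. Only one starting arrangement and conformer of the partners was followed. For the barrier the guess came to 24.0 kcal/mol, 3.1 kcal/mol too low. The second minimum sits 18.5 kcal/mol above the first. For the end minus the start the forecast was 8.0 kcal/mol, 10.5 kcal/mol too low. The product form sits behind a barrier that comes to 8.6 kcal/mol for the way back.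

Now the geometry around the metal. Cu3-N1 is 1.96 Å at the saddle point and 1.90 Å in the product form. The angle C2-Cu3-I4 goes from 61° in the transition state to 86° in the product form. The angle N1-Cu3-C2 is 96° at the transition state and 87° in the product form. At the transition state Cu3-I4 is 2.54 Å, in the product form 2.48 Å. Cu3-C2 runs from 2.07 Å in the transition structure to 1.89 Å in the product form. On Cu3-C2 at the saddle point the forecaster gave 2.00 Å, which is 0.07 Å too short. C2-I4 is 2.07 Å in the reactant form, 2.38 Å at the saddle and 3.00 Å in the product form. The guess for C2-I4 in the transition structure, 2.40 Å, came out 0.02 Å too long. At the end of this step one nitrogen of the chelating ligand is held only loosely by copper.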